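`C1C[N+:5]([O-:8])=[CH:2]C1.CO/[CH:7]=[CH:9]/C>>CO[C@H:7]1[C@@H:2]2CCC[N:5]2[O:8][C@@H:9]1C`

`C1C[N+:5]([O-:8])=[CH:2]C1.C/[CH:9]=[CH:7]/CO>>C[C@H:9]1[O:8][N:5]2CCC[C@H:2]2[C@@H:7]1CO`

As drawn, from left to right, either reaction is a 1,3-dipolar cycloaddition of a nitrone to an alkene.

Common to both reactions is the nitrone, a five-membered ring of N5, C2 and three methylene carbons, with O8 attached to N5. N5 bears the formal positive charge, O8 bears the formal negative charge, and C2-N5 is drawn as a double bond. Common as well is the core of the alkene: a trans double bond C7-C9 with a methyl group on C9. In the methoxy member and the hydroxymethyl member alike, two bonds form, C2-C7 and O8-C9. No bond breaks outright: C2-N5 drops to a single bond, and C7-C9 drops to a single bond. The one group changed is the substituent on C7, an atom that gains a bond in the reaction. The methoxy member has an oxygen on C7, and that oxygen bears a methyl group. The hydroxymethyl member has a methylene carbon on C7, and that carbon bears a hydroxyl group. Each product is bicyclic: a new five-membered ring of O8, N5, C2, C7 and C9 is fused to the original ring, the two rings sharing N5 and C2. In each product, C9 carries the methyl group and C7 the varied group.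

The zero of both barriers is the separated molecules; which barrier is the lower is said only for gaps over 1.0 kcal/mol; each structure is the one optimised in the gas phase, with the solvent model added by a single-point calculation; all barriers here are electronic energies from one level, B3LYP-D3(BJ)/def2-SVP.

The methoxy member comes to a barrier of 14.7 kcal/mol in the gas phase, the hydroxymethyl member to one of 8.7 kcal/mol; between the two lies a gap of 6.0 kcal/mol, the hydroxymethyl member being the lower.

In a conductor-like polarizable continuum model of toluene the barrier is 16.5 kcal/mol for the methoxy member and 10.8 kcal/mol for the hydroxymethyl member: the two lie 5.7 kcal/mol apart, and the hydroxymethyl member has the lower barrier.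

From the gas phase to the conductor-like model of toluene the methoxy member's barrier moves by +1.8 kcal/mol and the hydroxymethyl member's by +2.1 kcal/mol; taken as the hydroxymethyl member's barrier less the methoxy member's, the gap is -6.0 kcal/mol in the gas phase and -5.7 kcal/mol in the conductor-like model of toluene, a move of 0.3 kcal/mol.

With 348 pairs of 443 reactions of this class counted, a barrier's move has a median size of 1.7 kcal/mol, a gap's move one of 0.3 kcal/mol, and eight of ten gaps move by no more than 0.5 kcal/mol; 252 of the pairs have a gap that is called in the gas phase: in the conductor-like model of toluene the order is kept in 236 of these, turned round in none and too close to call in 16; the class's count takes in this pair too.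

Should a further pair of this class come up, the estimate of the gap in the conductor-like model of toluene is the gap in the gas phase, to within 0.5 kcal/mol in eight cases of ten; the barriers themselves move at least twice as far: 1.7 kcal/mol in the median against 0.3 kcal/mol; the 0.5 kcal/mol comes from the spread of the gaps' moves and says nothing of the error of the continuum model.

Here the gap moves by 0.3 kcal/mol, which is within the allowance of 0.5 kcal/mol; and the order stands: the lower barrier is the hydroxymethyl member's in the gas phase and in the conductor-like model of toluene.

How often such an estimate holds was counted on some computed cases of the class; for further cases it may hold less often.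

The members are compared by their endo transition states, and the exo ones are left out. Endo and exo go by the alkene's methyl group here, and not by the group that is varied.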